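`C[Si](C)(C)[N:9]=[N+:2]=[N-:3].CC[C:8]#[CH:7]>>CC[c:8]1[n:9]([Si](C)(C)C)[n:2][n:3][cH:7]1`

`C[Si](C)(C)[N:9]=[N+:2]=[N-:3].Cl[C:8]#[CH:7]>>C[Si](C)(C)[n:9]1[n:2][n:3][cH:7][c:8]1Cl`

The pair shown is made of two reactions of a single class: from left to right as drawn, a 1,3-dipolar cycloaddition of an azide to an alkyne each time.

The single change between the two: the group on C8 is ethyl in the ethyl member and chlorine in the chloro member. Left-hand side, in each member: two molecules. One is trimethylsilyl azide, with the chain N9, N2, N3 and the silicon on N9; N2 carries a formal plus charge and N3 a formal minus charge. The other is a terminal alkyne with the triple bond C8-C7, hydrogen on C7 and the varied group on C8. Right-hand side, in each member: one molecule, a five-membered triazole ring of N9, N2, N3, C7 and C8, with no formal charges left.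

New on the right, for both members: two bonds, N9-C8 and N3-C7, and these close the ring. Gone from the left: the triple bond between C8 and C7 and the azide's two double bonds, N9-N2 and N2-N3. All three pairs of atoms are still joined, now as ring bonds. No bond breaks between two atoms.

The varied group sits directly on C8, on the left and on the right. C8 is an atom whose bonds change, and it takes the new bond N9-C8. On the right, the group's ring atom is bonded to the silicon-bearing N9, and C7 is its other ring neighbour.

Neither kind of energy has structures of its own: structures and harmonic frequencies are those of B3LYP-D3(BJ)/def2-SVP; lower means further towards the negative; at 1.0 kcal/mol or less apart, two reaction energies are too close to call; a reaction energy is, for both members, the difference between the separate, relaxed molecules of the two sides, left-hand side subtracted from right-hand side; the reaction energies compared come from the single level B3LYP-D3(BJ)/def2-SVP, for the gas phase; free energy is meant at 298.15 K, with each molecule as an ideal gas at 1 atm; where two molecules become one, the free motion of two is traded for vibration in one, and the entropy so lost puts the reaction energy in free energy above the electronic one.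

The ethyl member has a reaction energy of -66.0 kcal/mol in electronic energy, the chloro member one of -72.0 kcal/mol; the two differ by 6.0 kcal/mol, with the chloro member the lower.

In free energy the ethyl member shows a reaction energy of -47.5 kcal/mol, the chloro member one of -54.9 kcal/mol: a difference of 7.4 kcal/mol, and the chloro member lies lower.

The difference, the chloro member's reaction energy less the ethyl member's, is what a formal exchange would cost or give: the chloro member's reaction forwards together with the ethyl member's backwards.

The ethyl member's reaction energy shifts by +18.5 kcal/mol between electronic energy and free energy; the chloro member's shifts by +17.1 kcal/mol; the difference reads -6.0 kcal/mol in electronic energy and -7.4 kcal/mol in free energy and so changes by 1.4 kcal/mol.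

For 420 pairs from 327 reactions of the class, the median shift of a reaction energy is 18.2 kcal/mol in size, the median change of a difference 0.4 kcal/mol; eight in ten differences change by 0.8 kcal/mol or less; for the 264 pairs that can be ranked in electronic energy, the ranking in free energy is the same in 225, reversed in none and too close to call in 39; that count includes this pair.

If a further pair from the class is to be judged, take the difference as it stands in electronic energy and use that value in free energy: eight pairs out of ten stay within 0.8 kcal/mol; of the 264 ranked pairs the ranking survives in 225; one reaction energy alone shifts by 18.2 kcal/mol in the median, at least double the 0.4 kcal/mol of a difference; whether the harmonic treatment is right in itself, these counts do not say.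

In this pair the difference changes by 1.4 kcal/mol, outside the rule's 0.8 kcal/mol; the ranking is the same both times: the chloro member lies lower in electronic energy and in free energy.

How often such an estimate holds was counted on some computed cases of the class; for further cases it may hold less often.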